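Which bonds have to be made and which broken in `COC(=O)[N-:5]/[N+:1](C)=[N:7]/C.C[Se][CH:9]=[CH2:4]>>COC(=O)[N:5]1[N:1](C)[N:7](C)[CH2:4][C@H:9]1[Se]C`, with N7-C4 and N5-C9 the ones to be made? The step drawn here, read from left to right, is a 1,3-dipolar cycloaddition of an azimine to an alkene.

What are the two molecules on the left? The azimine `C/[N:7]=[N+:1](\C)[N-:5]C(=O)OC` is a chain of three nitrogens. N5 carries the formal negative charge and a methoxycarbonyl group, N1 carries the formal positive charge and a methyl group, and N7 carries a methyl group and is double-bonded to N1. The alkene `[CH2:4]=[CH:9][Se]C` has a methylseleno group and one hydrogen on C9, and C4 is its terminal methylene end.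

What stands on the right? The one product, `COC(=O)N1[C@H]([Se]C)CN(C)N1C`, is a five-membered ring of three nitrogens and two carbons, and it carries no formal charges.

What happens to the bonds? N7-C4 forms between the doubly bonded end nitrogen and the methylene end of the alkene. N5-C9 forms between the negatively charged nitrogen and the carbon bearing selenium. N7-N1 drops to a single bond. C4-C9 drops to a single bond. No bond breaks outright.

What is new at the former alkene carbons? C9 is a stereocentre, drawn in one configuration, and C4 is a ring methylene.

Only the level of the energy changes: the geometries are those of B3LYP-D3(BJ)/def2-SVP; electronic energies in the gas phase are used throughout; reaction energies are differences between the separate, relaxed molecules of the two sides.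

For this step the calculation gives a reaction energy of -45.8 kcal/mol at B3LYP-D3(BJ)/def2-SVP and of -47.0 kcal/mol at ωB97M-V/def2-TZVP: the reaction energy shifts by -1.2 kcal/mol.

In this class, with 232 steps counted, the shift has its median at -1.5 kcal/mol; -2.9 kcal/mol to -0.2 kcal/mol holds eight of ten; among those counted, this step lies inside that span.

For a further step in this class, the class's rule gives its reaction energy at ωB97M-V/def2-TZVP as the one at B3LYP-D3(BJ)/def2-SVP less 1.5 kcal/mol, usually to within 1.4 kcal/mol (how far the span above reaches from its median); what the margin covers is the shift's spread among the counted steps, not the error of either level.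

Applied to this step, the rule turns -45.8 kcal/mol into -47.3 kcal/mol (less 1.5 kcal/mol); the value computed at ωB97M-V/def2-TZVP is -47.0 kcal/mol, 0.3 kcal/mol away, inside the margin.

How often such an estimate holds was counted on some computed cases of the class; for further cases it may hold less often.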